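Start with what the forecaster could see. It saw the structures, the list of bonds that change, the level and the medium. It saw no number of the calculation. I begin from the same drawing, and I take it slowly.

The reaction as drawn is `[H]/[N:3]=[CH:7]\O.C[CH2:2][CH:4]1N[CH:5]1C>>C/[CH:2]=[CH:4]\N[CH:5](C)[CH:7](O)[NH2:3]`.

Partner A is `C[CH2:2][CH:4]1N[CH:5]1C`, which bears C2, C4, C5 and H2, and partner B is `[H]/[N:3]=[CH:7]\O`, which bears N3 and C7. I read partner A first. It has a three-membered ring of C4, C5 and a nitrogen. C4 carries an ethyl group, and C2 is the methylene carbon of that group. H2 sits on C2. C5 carries a methyl group. Partner B has a double bond between N3 and C7. C7 bears a hydroxyl group, and N3 bears one hydrogen.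

Now the product side. The ring is open, and the nitrogen stays bonded to both C4 and C5. I commit to the bookkeeping. C7-C5 and N3-H2 form. C5-C4 and C2-H2 break. C4-C2 rises to a double bond. C7-N3 drops to a single bond. I walk the changing bonds: C5 to C4, C4 to C2, C2 to H2, H2 to N3, N3 to C7, C7 to C5. That closes a ring of six reacting atoms.

Next, the forecaster's line of thought. The forecaster reasoned that breaking a carbon-carbon bond in concert with a carbon-hydrogen bond would be costly. It reasoned that opening the three-membered ring would help. The forecaster judged that the ring nitrogen and the hydroxyl group would change this cost only at the margin. The forecaster inferred a figure for the barrier from that cost.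

The forecaster pictured H2 roughly midway between C2 and N3. It expected a modest stretch in C2-H2. It expected C5-C4 to be considerably elongated and still unsevered. The forecaster reasoned that the ring opening would push this bond along. The forecaster reasoned that both breaking bonds would stand about halfway. It concluded that the transition state would be central.

Now I turn to the calculation, and to the cost first. Unless something else is named, an energy here is an electronic energy at ωB97M-V/def2-TZVP on geometries from B3LYP-D3(BJ)/def2-SVP in the gas phase, and a barrier is counted from the separated molecules. I split the transition state into the two distorted partners and their contact. The 72.3 kcal/mol of electronic energy to distort partner A, the 14.9 kcal/mol of electronic energy to distort partner B and the electronic interaction energy of -27.4 kcal/mol between them add up to the barrier of 59.8 kcal/mol in electronic energy above the separated molecules at B3LYP-D3(BJ)/def2-SVP in the gas phase. The better of the two energy treatments comes next, and the climb is a barrier in electronic energy above the separated molecules at ωB97M-V/def2-TZVP//B3LYP-D3(BJ)/def2-SVP in the gas phase that comes to 70.5 kcal/mol. The blind forecast of 44.0 kcal/mol for the barrier in electronic energy above the separated molecules at ωB97M-V/def2-TZVP//B3LYP-D3(BJ)/def2-SVP in the gas phase came out 26.5 kcal/mol too low.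

I have the cost. Now the saddle point itself. The transition state carries a single imaginary frequency of 984i cm-1. Which bonds stretch in that mode? Of the stretching of the four forming and breaking bonds in the imaginary mode, C2-H2 makes up 56%, and of the stretching of the four forming and breaking bonds in the imaginary mode, N3-H2 makes up 38%.

I take the ring bond next. For C5-C4 I have C5-C4 measuring 1.49 Å at the reactant end of the path and C5-C4 measuring 1.86 Å at the transition state. The forecast of 2.15 Å for C5-C4 came out 0.29 Å too long.

The carbon-hydrogen bond on the ethyl group is my next stop. Here the path has C2-H2 measuring 1.10 Å at the reactant end of the path and C2-H2 measuring 1.52 Å at the transition state. The forecast of 1.38 Å for C2-H2 came out 0.14 Å too short.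

Two new bonds remain. Between the partners I find C7-C5 measuring 2.31 Å and C7-C5 measuring 1.55 Å at the product end of the path. On the nitrogen the calculation has N3-H2 measuring 1.18 Å at the transition state and N3-H2 measuring 1.02 Å at the product end of the path. The forecaster pictured H2 roughly midway, but at the transition state it sits nearer to N3 than to C2.

Lengths alone leave me one step short, and I need a common scale for all four bonds. By bond order is meant the Wiberg bond order in the IAO basis, by charge the IAO charge, at B3LYP-D3(BJ)/def2-SVP. On that scale, the bond order of C5-C4 at the transition state, 0.49, is larger than that of C2-H2, 0.31. Likewise, the bond order of N3-H2 at the transition state, 0.59, is larger than that of C7-C5, 0.35.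

Which way does charge go between the partners? The frontier orbitals come first. The gap from the HOMO of partner B to the LUMO of partner A at B3LYP-D3(BJ)/def2-SVP, 8.9 eV, is larger than the gap from the HOMO of partner A to the LUMO of partner B at B3LYP-D3(BJ)/def2-SVP, 7.0 eV. At the saddle point, partner A has given up 0.06 e of charge at the transition state, and partner B has taken up 0.06 e of charge at the transition state.

Now I line up the four bonds. Along the path the bonds change in one stage. C5-C4 has made 50% of its change in bond order at the transition state, and C2-H2 has made 67% of its change in bond order. C7-C5 has made 37% of its change in bond order, and N3-H2 has made 63% of its change in bond order. C2-H2 is further along than C5-C4 at the transition state. N3-H2 is further along than C7-C5 at the transition state. The four forming and breaking bonds have made 54% of their change in bond order on average at the transition state. The blind forecast that the transition state would be central holds: the transition state is central.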